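The question is how the reaction `CCS[C@@H]1C[C@H:8]2[C:4](C(=O)OC)=[CH:3][C@@H:1]1[C:9](=O)[O:6]2>>CCS[C@@H]1C[CH:8]=[C:4](C(=O)OC)[CH:3]=[CH:1]1.O=[C:9]=[O:6]` runs from one end of its path to the other, and how high its barrier stands.

In the reactant, C9 carries the lactone carbonyl and is bonded to C1 and to O6, and O6 is bonded in turn to C8. C1 is bonded to the ring carbon that bears the ethylthio group, and also to C3. C8 is bonded to C4, which bears the methyl ester group and a double bond to C3. Two bonds break, C1-C9 and C8-O6, and C9 leaves with O6 and its carbonyl oxygen as carbon dioxide. In the drawing, C3-C4 drops to a single bond, while C1-C3, C4-C8 and O6-C9 each rise to a double bond. The step drawn here, read from left to right, is a retro-Diels-Alder loss of carbon dioxide from the bicyclic adduct of a 2-pyrone and an alkene.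

The forecaster reasoned that breaking two single bonds in one pericyclic step would have its price. It thought the product ring would offer no extra gain to ease that cost. It expected the ester group on C4 to help the transition state through conjugation with the developing diene. The forecaster reasoned that C8-O6 would stretch earlier than C1-C9. It argued that this carbon-oxygen bond should be the weaker one, and that the lone pairs on O6 should assist its cleavage. The forecaster thought the carbonyl group on C9 would hold C1-C9 back. The transition state should sit roughly midway along the change. The forecaster expected a single stage with no intermediate.

Unless something else is named, an energy here is an electronic energy at B3LYP-D3(BJ)/def2-SVP in the gas phase, and a barrier is counted from the minimum at the reactant end of the path. By bond order is meant the Wiberg bond order in the IAO basis, by charge the IAO charge.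

The bonds to watch are C8-O6 and C1-C9. 24% into the stretch of the path in which the bonds change, the electronic energy at B3LYP-D3(BJ)/def2-SVP in the gas phase stands at 22.1 kcal/mol above the minimum at the reactant end of the path; C1-C9 is 1.59 Å long (bond order 0.85), C8-O6 is 1.88 Å long (0.64).

Where does the transition state lie? The transition state lies at 51% of the stretch of the path in which the bonds change. For this saddle point, the calculation gives a barrier in electronic energy above the minimum at the reactant end of the path at ωB97M-V/def2-TZVP//B3LYP-D3(BJ)/def2-SVP in the gas phase that comes to 38.3 kcal/mol. The path's own profile has a barrier in electronic energy above the minimum at the reactant end of the path at B3LYP-D3(BJ)/def2-SVP in the gas phase that comes to 31.7 kcal/mol. The blind forecast of 31.0 kcal/mol for the barrier in electronic energy above the minimum at the reactant end of the path at B3LYP-D3(BJ)/def2-SVP in the gas phase came out 0.7 kcal/mol too low, which counts as a hit. The blind forecast that the transition state would be central holds: the two breaking bonds have made 55% of their change in bond order at the transition state, on average: by that measure (under 40% early, over 60% late) it is central; where it lies on the way, in per cent of the stretch, is another measure.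

Do C8-O6 and C1-C9 change together or one after the other? C8-O6 is half changed at 40% of the stretch of the path in which the bonds change, while C1-C9 is half changed at 57% of that stretch. At the transition state, C1-C9 is less advanced than C8-O6. Regarding the sequence, the blind forecast that C8-O6 would change before C1-C9 along the path holds: along the path C1-C9 lags behind C8-O6. As for the shape of the profile, the forecast that the path would run in one stage holds: the path has a single stage.

The same two bonds, C1-C9 and C8-O6, are the ones to read at the close of the stretch. 99% into the stretch of the path in which the bonds change, the electronic energy at B3LYP-D3(BJ)/def2-SVP in the gas phase stands at 10.2 kcal/mol above the minimum at the reactant end of the path; C1-C9 is 2.39 Å long (bond order 0.08), C8-O6 is 2.46 Å long (0.02). The point at 99% of that stretch is not the path's end: its energy stands 19.7 kcal/mol above the minimum at the product end of the path. The step has a -9.5 kcal/mol reaction energy in electronic energy between the minima at the two ends of the path at B3LYP-D3(BJ)/def2-SVP in the gas phase.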